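Start with what sits where in the reaction as drawn: `C[Si](C)(C)[C:2](=[O:7])[CH:1]=[C:9]=[O:5].CO[C:3]#[CH:4]>>CO[c:3]1[c:9](=[O:5])[cH:1][c:2]([Si](C)(C)C)[o:7][cH:4]1`. The trimethylsilyl group sits on C2, and C2 also carries the carbonyl oxygen O7. C2 is joined through C1 to C9, the central ketene carbon, which carries O5. On the alkyne the methoxy group sits on C3, while C4 is the open end with a hydrogen. O7-C4 and C9-C3 are the two new bonds. The product `COc1coc([Si](C)(C)C)cc1=O` has a six-membered ring with the ketone oxygen outside it. The step drawn here, read from left to right, is a [4+2] cycloaddition of an alpha-oxoketene with an alkyne to a 4H-pyran-4-one.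

What should the climb cost? The forecaster reasoned that the ketene carbon C9 was the strongly electrophilic site. It thought that the methoxy group pushed electron density onto C4 and left C3 with positive character. The forecaster reasoned that joining C9 to C3 mismatched the polarity, and it expected less charge-transfer help and a higher barrier than for the opposite sense of addition. The reactive ketene should keep the barrier within reach, and the silyl group on C2 should not add much to it. The forecaster expected a strongly negative reaction energy, because two weak pi bonds should give way to two new single bonds and a conjugated ring should appear.

Now for the calculation: what follows is electronic energy at ωB97M-V/def2-TZVP on geometries from B3LYP-D3(BJ)/def2-SVP in the gas phase wherever nothing else is named, with each barrier counted from the separated molecules. For this saddle point the calculation gives a barrier in electronic energy above the separated molecules at ωB97M-V/def2-TZVP//B3LYP-D3(BJ)/def2-SVP in the gas phase that comes to 24.7 kcal/mol. The blind forecast of 24.0 kcal/mol for the barrier in electronic energy above the separated molecules at ωB97M-V/def2-TZVP//B3LYP-D3(BJ)/def2-SVP in the gas phase was 0.7 kcal/mol too low, which counts as a hit.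

That figure is one of several for the same saddle point. Next comes a barrier in electronic energy with zero-point energy above the separated molecules at ωB97M-V/def2-TZVP//B3LYP-D3(BJ)/def2-SVP in the gas phase that comes to 25.7 kcal/mol. Going from electronic energy to electronic energy with zero-point energy at B3LYP-D3(BJ)/def2-SVP in the gas phase moves the barrier, counted from the separated molecules, by 1.0 kcal/mol, which counts as about the same. The next entry is a barrier in enthalpy above the separated molecules at ωB97M-V/def2-TZVP//B3LYP-D3(BJ)/def2-SVP in the gas phase that comes to 25.2 kcal/mol. Going from electronic energy to enthalpy at B3LYP-D3(BJ)/def2-SVP in the gas phase moves the barrier, counted from the separated molecules, by 0.5 kcal/mol, which counts as about the same.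

The figure that goes into a rate is the gap between the saddle point and the starting molecules with the thermal terms counted in. The calculation has a barrier in free energy (harmonic, 1 atm) above the separated molecules at ωB97M-V/def2-TZVP//B3LYP-D3(BJ)/def2-SVP in the gas phase that comes to 38.0 kcal/mol. Going from electronic energy to free energy (harmonic, 1 atm) at B3LYP-D3(BJ)/def2-SVP in the gas phase raises the barrier, counted from the separated molecules, by 13.3 kcal/mol. Treating the low modes differently leaves a barrier in free energy (low modes after Grimme, 1 atm) above the separated molecules at ωB97M-V/def2-TZVP//B3LYP-D3(BJ)/def2-SVP in the gas phase that comes to 38.8 kcal/mol. Going from electronic energy to free energy (low modes after Grimme, 1 atm) at B3LYP-D3(BJ)/def2-SVP in the gas phase raises the barrier, counted from the separated molecules, by 14.1 kcal/mol. The standard state comes next, with a barrier in free energy (harmonic, 1 M) above the separated molecules at ωB97M-V/def2-TZVP//B3LYP-D3(BJ)/def2-SVP in the gas phase that comes to 36.1 kcal/mol. Going from electronic energy to free energy (harmonic, 1 M) at B3LYP-D3(BJ)/def2-SVP in the gas phase raises the barrier, counted from the separated molecules, by 11.4 kcal/mol. The low-mode version of that figure is a barrier in free energy (low modes after Grimme, 1 M) above the separated molecules at ωB97M-V/def2-TZVP//B3LYP-D3(BJ)/def2-SVP in the gas phase that comes to 36.9 kcal/mol. Going from electronic energy to free energy (low modes after Grimme, 1 M) at B3LYP-D3(BJ)/def2-SVP in the gas phase raises the barrier, counted from the separated molecules, by 12.2 kcal/mol.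

The other thing to vary is the method, on the same geometries. For the method, with the saddle point and the minima on both sides kept as optimised at B3LYP-D3(BJ)/def2-SVP, the barrier in electronic energy above the separated molecules in the gas phase comes to 16.6 kcal/mol at B3LYP-D3(BJ)/def2-SVP, 20.9 kcal/mol at B3LYP/6-31G(d), 26.5 kcal/mol at M06-2X/def2-TZVP and 24.7 kcal/mol at ωB97M-V/def2-TZVP. Going from B3LYP-D3(BJ)/def2-SVP to B3LYP/6-31G(d)//B3LYP-D3(BJ)/def2-SVP, in electronic energy in the gas phase, raises the barrier, counted from the separated molecules, by 4.3 kcal/mol. Going from B3LYP-D3(BJ)/def2-SVP to M06-2X/def2-TZVP//B3LYP-D3(BJ)/def2-SVP, in electronic energy in the gas phase, raises the barrier, counted from the separated molecules, by 9.9 kcal/mol.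

Then there is where the step leads. The path ends with a reaction energy of -61.7 kcal/mol in electronic energy between the minima at the two ends of the path at ωB97M-V/def2-TZVP//B3LYP-D3(BJ)/def2-SVP in the gas phase. The geometry's own method gives a reaction energy of -65.2 kcal/mol in electronic energy between the minima at the two ends of the path at B3LYP-D3(BJ)/def2-SVP in the gas phase. The relaxed molecules give a reaction energy of -65.1 kcal/mol in electronic energy between the separate, relaxed molecules of the two sides at ωB97M-V/def2-TZVP//B3LYP-D3(BJ)/def2-SVP in the gas phase. The blind forecast of -57.0 kcal/mol for the reaction energy in electronic energy between the separate, relaxed molecules of the two sides at ωB97M-V/def2-TZVP//B3LYP-D3(BJ)/def2-SVP in the gas phase was 8.1 kcal/mol too high.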